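Which groups sit at the reacting atoms? The step as drawn is `CC(=O)OC[C:2](=[O:3])[CH:8]=[C:9]=[O:4].[CH:10]#[CH:1]>>CC(=O)OC[c:2]1[o:3][cH:10][cH:1][c:9](=[O:4])[cH:8]1`.

As drawn, from left to right, this step is a [4+2] cycloaddition of an alpha-oxoketene with an alkyne to a 4H-pyran-4-one.

In the oxoketene, C9 carries O4 by a double bond and is doubly bonded to C8 as well. C8 bears one hydrogen and links C9 to C2, the ketone carbon, whose oxygen is O3. C2 also bears the acetoxymethyl group. In the alkyne, C10 and C1 each bear one hydrogen and are joined by a triple bond.

Which new bonds join the two molecules? Two bonds form: O3-C10 joins the ketone oxygen to one alkyne carbon, and C9-C1 joins the ketene carbon to the other. The product has a ring of six atoms, running C2, O3, C10, C1, C9, C8.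

What becomes of the bonds already there? O3-C2 drops to a single bond, C8-C9 drops to a single bond, and C2-C8 rises to a double bond. C10-C1, triple in the alkyne, is drawn double in the product.

The barriers told here are electronic energies, all at B3LYP-D3(BJ)/def2-SVP; every structure stays as optimised in the gas phase; a solvent model changes the energy alone; barriers are heights above the separated molecules.

For this step the calculation gives a barrier of 15.9 kcal/mol in the gas phase and of 17.3 kcal/mol in a conductor-like polarizable continuum model of toluene, a shift of +1.4 kcal/mol with the change of medium.

Looking at all 277 counted steps of this class, the median shift of the barrier is +1.4 kcal/mol; eight of ten lie between +0.8 kcal/mol and +1.8 kcal/mol; this step belongs to those counted and lies within that span.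

Where a further step of this class comes in, add 1.4 kcal/mol to its barrier in the gas phase to estimate the one in the conductor-like model of toluene; the margin on that is 0.6 kcal/mol (so far does the span reach from its median); the margin takes up the spread of the shift: how near a continuum model comes to a real solvent is another matter.

For the step at hand, 15.9 kcal/mol plus 1.4 kcal/mol gives 17.3 kcal/mol, the very value computed in the conductor-like model of toluene, to the tenth; without the 1.4 kcal/mol of the rule the gap is 1.4 kcal/mol.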